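Which bonds change in the step `C[CH3:5].[H]/N=[C:1](/C)[N:4](O)O>>[H]/N=[C:1](/C)[CH2:5]C.O[NH:4]O`, and what margin belongs to its barrier? The reacting carbon C1 of the second molecule carries a methyl group and a doubly bonded imine nitrogen with its hydrogen, and its third neighbour is N4, which bears two hydroxyl groups. The other molecule is ethane, whose C5 bears a methyl group, two further hydrogens and H5. A carbon-carbon bond forms, a hydrogen-nitrogen bond forms, a carbon-hydrogen bond breaks and a carbon-nitrogen bond breaks: this pattern the step shares with the other members of its class, steps that start from two molecules, all from a public data set, all recomputed at one level. The class takes in which changing bonds share an atom and leaves out all else in a structure; in size the members go up to 10 non-hydrogen atoms. Neither molecule carries a formal charge, and C5 is a saturated carbon. The two bonds that break are C5-H5 and N4-C1. The two that form are C1-C5, a new carbon-carbon bond, and N4-H5, a new bond between nitrogen and hydrogen. At the saddle point these reacting atoms make up a ring of four atoms, in the order C1, C5, H5, N4. The new imine carries an ethyl group, bound through C5, on C1, and N4, now in a separate molecule, bears the former H5. B3LYP-D3(BJ)/def2-SVP, gas phase, for energies, geometries and harmonic frequencies alike; in this class two molecules meet at the saddle point, and both barriers count from the separated molecules. No vibration is ever at rest; what all of them keep at absolute zero is the zero-point energy, and its change enters the barrier. This step's barrier goes from 84.5 kcal/mol in electronic energy to 81.0 kcal/mol with zero-point energy: by -3.5 kcal/mol. Among 130 steps of this class the correction runs from -2.6 kcal/mol to -0.4 kcal/mol in four cases of five, with -1.6 kcal/mol as its median; the step told here lies under that range. The rule to carry over: electronic barrier less 1.6 kcal/mol gives the barrier with zero-point energy, within 1.2 kcal/mol for at least four in five counted steps. Tried on this step: 84.5 kcal/mol with 1.6 kcal/mol taken off comes to 82.9 kcal/mol; the calculation gives 81.0 kcal/mol: 1.9 kcal/mol off, outside the margin.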